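`C[C:5](C[N:9](O)[C:7](N)=O)=[O:2]`

Bonds to track: N9-C5 forms, C7-O2 forms, N9-C7 breaks. C5-O2 is drawn double in the reactant and drops to a single bond in the product.

The reactant is `C[C:5](C[N:9](O)[C:7](N)=O)=[O:2]`. N9 carries a hydroxyl group, the carbamoyl carbon C7 and a methylene group, and that methylene links N9 to the ketone carbon C5. The product is `C[C@:5]1([O:2][C:7](N)=O)C[N:9]1O`. Reading the two drawings side by side: the carbamoyl group leaves N9 and ends up on the former ketone oxygen O2, while N9 attaches to C5. N9, the methylene carbon and C5 then make up a three-membered ring in the product, and C5 holds a methyl group and the new carbamate oxygen.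

At the saddle point the reacting atoms N9, C5, O2 and C7 form a ring of four atoms. The saddle point and the minima on both sides of it were optimised at B3LYP-D3(BJ)/def2-SVP; the other levels are single points on those structures.

Questions for these notes. How high is the climb for this swap at the level of the geometries? What does each of the other levels give for the same saddle point? By how much, and which way, does each differ from the starting level?

Convention before any energies: barriers are counted from the minimum at the reactant end of the path; unless something else is named they are given in electronic energy, in the gas phase, at B3LYP-D3(BJ)/def2-SVP.

For the carbamoyl shift with ring closure, the barrier in electronic energy above the minimum at the reactant end of the path in the gas phase, always with the saddle point and the minima on both sides as optimised at B3LYP-D3(BJ)/def2-SVP, comes to 64.2 kcal/mol at B3LYP-D3(BJ)/def2-SVP, 60.1 kcal/mol at M06-2X/def2-TZVP and 60.6 kcal/mol at ωB97M-V/def2-TZVP.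

Reaction energies next, same order of levels. Starting with the level of the geometries, the calculation finds a reaction energy of 23.1 kcal/mol in electronic energy between the minima at the two ends of the path at B3LYP-D3(BJ)/def2-SVP in the gas phase. The next single point comes out as a reaction energy of 15.6 kcal/mol in electronic energy between the minima at the two ends of the path at M06-2X/def2-TZVP//B3LYP-D3(BJ)/def2-SVP in the gas phase. The remaining one yields a reaction energy of 18.2 kcal/mol in electronic energy between the minima at the two ends of the path at ωB97M-V/def2-TZVP//B3LYP-D3(BJ)/def2-SVP in the gas phase.

Now the shifts in the barrier. Going from B3LYP-D3(BJ)/def2-SVP to M06-2X/def2-TZVP//B3LYP-D3(BJ)/def2-SVP, in electronic energy in the gas phase, lowers the barrier, counted from the minimum at the reactant end of the path, by 4.1 kcal/mol. Going from B3LYP-D3(BJ)/def2-SVP to ωB97M-V/def2-TZVP//B3LYP-D3(BJ)/def2-SVP, in electronic energy in the gas phase, lowers the barrier, counted from the minimum at the reactant end of the path, by 3.6 kcal/mol.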